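The forecaster in this case had the structures, the bonds that change, the level, the medium and the question put to it. It had no number of the calculation: every energy, length, bond order and charge lay out of its sight. The step as drawn is `O=C1CC[N+:7](=[CH2:8])[N-:6]1.CCC(=O)/[CH:5]=[CH:9]\C>>CCC(=O)[C@@H:5]1[N:6]2C(=O)CC[N:7]2[CH2:8][C@@H:9]1C`. The step drawn here, read from left to right, is a 1,3-dipolar cycloaddition of an azomethine imine to an alkene. Partner A is `[CH2:8]=[N+:7]1CCC(=O)[N-:6]1`, which bears N6, N7 and C8, and partner B is `C/[CH:9]=[CH:5]\C(=O)CC`, which bears C5 and C9.

The drawings alone already say a good deal. Partner A carries a five-membered ring with two neighbouring nitrogens, two ring methylene groups and one carbonyl carbon. In that molecule N7 bears the formal positive charge and the exocyclic methylene C8, while N6 bears the formal negative charge and is joined to the carbonyl carbon of the ring. Partner B is a cis alkene in which C5 bears the propanoyl group and C9 bears the methyl group. Two bonds form, C8-C9 and N6-C5. C8-N7 drops to a single bond, and C9-C5 drops to a single bond. The product has two five-membered rings that share the bond between the two nitrogens.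

From these structures the forecaster reasoned toward a barrier, two lengths and a position of the transition state. The forecaster reasoned that the ketone on C5 would pull electron density from the alkene and would give C9 the larger frontier orbital lobe. It expected the main interaction to run between C8 and C9. The forecaster judged that N6 would be a weak nucleophile, since the ring carbonyl beside it would delocalize its charge. The forecaster expected C8-C9 to be the shorter of the two forming bonds at the transition state. N6-C5 should trail it. The forecaster argued that the weak nucleophile would weigh on the barrier. It also reasoned that entropy would be lost as two molecules joined, which should add to the free energy barrier. It guessed one figure for the barrier and one length for each forming bond. It concluded that the transition state would be central.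

Now to the calculation itself. It locates a saddle point with a single imaginary frequency of 455i cm-1, and the path runs in one stage. C8-C9 makes up 93% of the stretching of the two forming bonds in the imaginary mode, and N6-C5 makes up 7% of the stretching of the two forming bonds in the imaginary mode. The optimised saddle point has C8-C9 measuring 1.99 Å at the transition state, against C8-C9 measuring 1.54 Å at the product end of the path. The blind forecast of 2.15 Å for C8-C9 at the transition state is 0.16 Å longer than the calculated value. At the nitrogen end of the new ring, the same structure has N6-C5 measuring 2.48 Å, against N6-C5 measuring 1.44 Å at the product end of the path. The blind forecast of 2.45 Å for N6-C5 at the transition state is 0.03 Å shorter than the calculated value and counts as a hit.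

Across the two frontier pairs, the gap from the HOMO of partner A to the LUMO of partner B at B3LYP-D3(BJ)/def2-SVP, 4.7 eV, is smaller than the gap from the HOMO of partner B to the LUMO of partner A at B3LYP-D3(BJ)/def2-SVP, 5.0 eV. Unless the sentence names something else, read every energy as free energy (harmonic, 1 M) at ωB97X-D/def2-TZVP on geometries from B3LYP-D3(BJ)/def2-SVP in the gas phase and every barrier as measured from the separated molecules. Each partner pays for its shape at the saddle point, and the electronic distortion energy of partner B at B3LYP-D3(BJ)/def2-SVP in the gas phase, 11.8 kcal/mol, is smaller than that of partner A, 12.9 kcal/mol. Against that cost stands an electronic interaction energy of -27.0 kcal/mol between the two distorted partners at the transition state at B3LYP-D3(BJ)/def2-SVP in the gas phase. The free energy profile of the step has a barrier that comes to 20.2 kcal/mol above the separated molecules, in free energy (harmonic, 1 M) at ωB97X-D/def2-TZVP//B3LYP-D3(BJ)/def2-SVP in the gas phase. The blind forecast of 29.0 kcal/mol for the barrier in free energy (harmonic, 1 M) above the separated molecules at ωB97X-D/def2-TZVP//B3LYP-D3(BJ)/def2-SVP in the gas phase lies 8.8 kcal/mol over the calculated value. The far end of the step comes with a reaction energy that comes to -25.5 kcal/mol between the separate, relaxed molecules of the two sides, in free energy (harmonic, 1 M) at ωB97X-D/def2-TZVP//B3LYP-D3(BJ)/def2-SVP in the gas phase.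

There remains the question of where the saddle point stands along the path. By bond order is meant the Wiberg bond order in the IAO basis, by charge the IAO charge, at B3LYP-D3(BJ)/def2-SVP. In the bonds of the two starting molecules, the computed structure has a C8-N7 bond order of 1.29 at the transition state and a C9-C5 bond order of 1.39. The new bonds show a C8-C9 bond order of 0.51 and an N6-C5 bond order of 0.21. Expressed as progress, C8-C9 stands at 51% of its change in bond order, and N6-C5 stands at 21% of its change in bond order. For the pair, the two forming bonds have made 36% of their change in bond order on average. The blind forecast that the transition state would be central does not hold: the transition state is early.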